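The forecaster saw two drawn molecules, the product, the list of bonds that change and the question asked; it saw no energy, no geometry and no orbital of the calculation. Partner A is `C[C:4](Cl)=[C:7]=O`, which bears C4 and C7, and partner B is `[CH:1]1=[CH:6]OCC1`, which bears C1 and C6. In the product `C[C@@:4]1(Cl)[C:7](=O)[C@H:1]2CCO[C@H:6]21` these four carbons make up a four-membered ring that carries a carbonyl group and shares one edge with the five-membered oxygen ring. Two new bonds are needed for that, C7-C1 and C4-C6. C7 is the middle carbon of the cumulated unit in partner A, and C4 bears the chlorine and the methyl group. C6 is bonded to the ring oxygen of partner B, while C1 is one position removed from it.

The forecaster reasoned that C7 would be the electrophilic site of partner A. It reasoned that the ring oxygen should push electron density onto C1, so that C1 would act as the nucleophile. Positive character was expected to build on C6 next to the oxygen, while negative character was expected to spread over C4 and the carbonyl oxygen. The forecaster thought that the chlorine would stabilise this negative character and should make C7 a stronger electrophile. From such a polarised pair it expected a low barrier above the complex. The forecaster pictured a transition state in which C7-C1 would already be a partial bond, while C4-C6 would still be very long. The forecaster judged that the saddle point should lie early, since the second bond would hardly have started to form.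

On the geometry, the optimised saddle point has C7-C1 at 1.99 Å at the transition state. For this contact, the forecast of 1.95 Å for C7-C1 was 0.04 Å too short, which counts as a hit. The other pair of carbons stands apart, with C4-C6 at 3.02 Å. The forecast of 2.75 Å for C4-C6 was 0.27 Å too short. At the far end of the path the ring is closed, with C4-C6 at 1.57 Å at the product end of the path and C7-C1 at 1.54 Å.

How far has the bonding come at the saddle point? A convention is needed here: the bond orders are of Wiberg's kind, in the IAO basis and the charges are IAO charges, at B3LYP-D3(BJ)/def2-SVP. By that count, C7-C1 has covered 43% of the way to its product bond order at the transition state, and C4-C6 has covered 4% of the way to its product bond order. Averaged, the two forming bonds have made 24% of their change in bond order on average. Regarding the position of the saddle point along the path, the blind forecast that the transition state would be early holds: the transition state is early. The flow of charge between the fragments is also available: partner B has given up 0.36 e of charge at the transition state.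

The energies remain, and their convention is this: unless something else is named, an energy here is an electronic energy at ωB97M-V/def2-TZVP on geometries from B3LYP-D3(BJ)/def2-SVP in the gas phase, and a barrier is counted from the complex of the two partners. The ring closure comes with a -32.1 kcal/mol reaction energy in electronic energy between the minima at the two ends of the path at ωB97M-V/def2-TZVP//B3LYP-D3(BJ)/def2-SVP in the gas phase. The climb to the saddle point is found to be a 9.0 kcal/mol barrier in electronic energy above the complex of the two partners at ωB97M-V/def2-TZVP//B3LYP-D3(BJ)/def2-SVP in the gas phase. Here the blind forecast of 11.0 kcal/mol for the barrier in electronic energy above the complex of the two partners at ωB97M-V/def2-TZVP//B3LYP-D3(BJ)/def2-SVP in the gas phase was 2.0 kcal/mol too high, which counts as a hit.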